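`C#C[C:5](=[CH2:2])[CH3:3].[CH2:7]=[CH2:4]`

The bonds C7-H3, C2-C4 and C3-H3 are the ones to be made and broken in `C#C[C:5](=[CH2:2])[CH3:3].[CH2:7]=[CH2:4]>>C#C[C:5]([CH2:2][CH2:4][CH3:7])=[CH2:3]`. A carbon-carbon bond forms, a carbon-hydrogen bond forms, a carbon-hydrogen bond breaks, a carbon-carbon single bond becomes a double bond and two carbon-carbon double bonds become single bonds: this step and the other members of its class, steps that start from two molecules, taken from a public data set and computed anew, share this pattern of bonds. The class takes in which changing bonds share an atom and leaves out all else in a structure; in size the members go up to 10 non-hydrogen atoms. The first molecule, `C#C[C:5](=[CH2:2])[CH3:3]`, is an enyne: C5 carries an ethynyl group, is joined by a double bond to the methylene end C2, and bears the methyl carbon C3, one of whose three hydrogens is H3. The second molecule, `[CH2:7]=[CH2:4]`, is ethene, with the double bond C4-C7 between two methylene carbons that bear hydrogen alone. The hydrogen H3 is transferred from C3 to C7: C3-H3 breaks and C7-H3 forms. A new carbon-carbon bond, C2-C4, forms between the methylene end of the enyne and one ethene carbon. C2-C5 drops to a single bond, C4-C7 drops to a single bond, and C5-C3 rises to a double bond. At the saddle point the reacting atoms C2, C4, C7, H3, C3 and C5 form a ring of six atoms. New in the product, `C#C[C:5](=[CH2:3])[CH2:2][CH2:4][CH3:7]`, is a propyl group on C5: C2 is now a methylene carbon bearing C4, C4 a methylene carbon bearing C7, and C7 a methyl carbon bearing H3, while C3 is the methylene end of the double bond to C5. Gas phase, electronic energies, barriers from the separated molecules; the geometries come from B3LYP-D3(BJ)/def2-SVP. Between M06-2X/def2-TZVP and ωB97M-V/def2-TZVP this step's barrier moves by +1.7 kcal/mol: from 31.3 kcal/mol to 33.0 kcal/mol. Of its class 41 steps are computed alike: for them that move has a median of +1.1 kcal/mol, and eight of ten lie between +0.5 kcal/mol and +1.5 kcal/mol: this step lies over the upper end of that span. For a next step computed alike expect the barrier at ωB97M-V/def2-TZVP within 0.6 kcal/mol of its barrier at M06-2X/def2-TZVP plus the class's median: it held in eight of ten or more of these steps. This step's own barriers, 31.3 kcal/mol at M06-2X/def2-TZVP and 33.0 kcal/mol at ωB97M-V/def2-TZVP, differ by 1.7 kcal/mol; with the median added the sum reads 32.4 kcal/mol and misses by 0.6 kcal/mol: within the allowance; the allowance is the greater distance from the median to an end of the span, so a step past the end nearer the median may still lie within it. This step belongs to the 41 steps counted.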